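At the reactant end of the path, before any bond has started to change, the substrate is an open chain of six carbon atoms with three double bonds, and a five-membered cyclic acetal hangs from one of its inner carbons: `C1COC(/[C:2](=[CH:5]/[CH:7]=[CH2:8])[CH:6]=[CH2:1])O1>>C1COC([C:2]2=[CH:6][CH2:1][CH2:8][CH:7]=[CH:5]2)O1`. As drawn, from left to right, this step is a 6 pi electrocyclic ring closure.

Read along the chain, the carbon atoms run C1, C6, C2, C5, C7, C8. C1 and C8 are the two terminal methylene carbons. The reactant has its double bonds at C6-C1, C5-C2 and C8-C7, and these are linked by the single bonds C2-C6 and C7-C5, so the three double bonds form one conjugated array.

One new bond appears in this step: C8-C1 forms between the two ends of the chain. None of the drawn bonds breaks; the rest of the change is a shift of bond orders along the chain. C6-C1 drops to a single bond. C8-C7 drops to a single bond. C5-C2 drops to a single bond. C2-C6 rises to a double bond. C7-C5 rises to a double bond.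

The product is a cyclohexadiene, and all six of its ring atoms come from the chain. Its two double bonds, C2-C6 and C7-C5, are conjugated through C5-C2, and C1 and C8 are now neighbouring methylene groups in the ring.

The one substituent stands on C2. Every other chain carbon carries hydrogen alone: two hydrogens on each of C1 and C8 in the product, one on each of C5, C6 and C7. The group on C2 is a dioxolane ring attached through its acetal carbon, which bears two ring oxygens and one hydrogen; an ethylene bridge links the two oxygens. In the reactant, C2 lies on the central double bond of the triene. It is neither of the two atoms joined by the new bond: C6 stands between it and C1, while C5 and C7 stand between it and C8. In the product, the same group sits on an inner carbon of the diene. None of the bonds of the dioxolane ring changes in this step.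

A bond's progress is the share made of its change in Wiberg bond order from end to end of the path; the energies, electronic, in the gas phase, at B3LYP-D3(BJ)/def2-SVP, count from the minimum at the reactant end of the path. 19.5 kcal/mol is the barrier, -26.4 kcal/mol the reaction energy. The saddle point in numbers: C8-C1 2.27 Å (bond order 0.42). There the forming bond has come 41% of its way; in its class, 174 steps computed alike, the median is 40% and eight of ten lie between 37% and 41%: this step lies at the upper edge of that span, within a point of its end. Halved at the median of their reaction energies, -22.7 kcal/mol, these steps show a median of 41% at the saddle points of the more downhill half and of 39% in the other half: 2 points apart, the more downhill half the further along, but step by step the tie is weak (a correlation of -0.45 between reaction energy and progress; short of -0.50): in this class the two halves do not part clearly; this step is of the more downhill half. Three classes computed alike, in the order of their median reaction energies, each with that median and with the median of how far the bonds have come at its saddle points: a 1,3-dipolar cycloaddition of an azomethine ylide to an alkyne, 123 steps: -67.2 kcal/mol, 21%; this step's class, 174 steps: -22.7 kcal/mol, 40%; a loss of carbon dioxide from a 1,3,4-oxathiazol-2-one to a nitrile sulfide, 44 steps: +8.6 kcal/mol, 62%. In this step's class the bonds have come within 3 points of the class's median in eight of ten or more of the steps: so much to allow for on a next step of the class.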